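`O=[C:6]=[CH:2]Br.CC(C)[CH:4]=[O:5]`

Bromine sits on C2 of the ketene `O=[C:6]=[CH:2]Br`, and an isopropyl group sits on C4 of the aldehyde `CC(C)[CH:4]=[O:5]`. On the right-hand side stands one molecule, the beta-lactone `CC(C)[C@H:4]1[C@@H:2](Br)[C:6](=O)[O:5]1`. As drawn, from left to right, this step is a [2+2] cycloaddition of a ketene with a carbonyl compound to a beta-lactone. In the ketene, a double bond joins C2 to C6, the carbonyl carbon, and in the aldehyde, a double bond joins C4 to the oxygen O5. Each reactant brings two reacting atoms: C2 and C6 from the ketene, C4 and O5 from the aldehyde. Two bonds are new on the product side. C2-C4 forms between the bromine-bearing carbon and the aldehyde carbon, and C6-O5 forms between the ketene's carbonyl carbon and the aldehyde oxygen. C2-C6 drops to a single bond, and C4-O5 drops to a single bond. The product's ring has four members, three carbons and one oxygen. C2 and C4 are stereocentres on the product side, each drawn with a set configuration. Throughout this class two molecules become one; a single level serves throughout, B3LYP-D3(BJ)/def2-SVP in the gas phase, for geometries and harmonic frequencies too; each reaction energy is the difference between the separate, relaxed molecules of the two sides: what the product side has, less what the reactant side has. In electronic energy the reaction energy is -36.3 kcal/mol, with zero-point energy -31.5 kcal/mol: this step's correction comes to +4.8 kcal/mol. Zero-point energy is what vibrations hold even at absolute zero; one molecule made from two has more vibrations than the two had together. Leaving the class aside and counting all 22,029 computed steps in which two molecules become one, none larger than 28 non-hydrogen atoms, the median correction is +4.5 kcal/mol, four in five from +3.4 kcal/mol to +5.6 kcal/mol; a step of an unknown class can go by this: add 4.5 kcal/mol to its electronic reaction energy, give or take 1.1 kcal/mol. That count is mostly of cycloadditions, though, and a whole class of any kind can lie outside its margin. +4.8 kcal/mol is the median correction of 383 counted steps of this one class; four in five of them lie from +4.2 kcal/mol to +5.2 kcal/mol; this step lies inside that range. With the class known, add 4.8 kcal/mol to a further step's electronic reaction energy to get the one with zero-point energy, with a margin of 0.6 kcal/mol, as far as that range reaches from the median; the margins told here describe the correction's spread, not the reaction energy's accuracy. On this step, by the count of molecules alone, -36.3 kcal/mol plus 4.5 kcal/mol gives -31.8 kcal/mol, 0.3 kcal/mol from the computed -31.5 kcal/mol: inside the count's margin of 1.1 kcal/mol. With the class's median, -36.3 kcal/mol plus 4.8 kcal/mol, the estimate for this step, -31.5 kcal/mol, meets the computed value to the tenth; the nearer estimate is the class's.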